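The forecaster had the drawn structures, the list of bonds that change, and the method to be used. It had no geometry of the saddle point and no energy. The reactants are the ether `CCOC` and the nitroso compound `NNN=O`; the products are `CCNN` and `CON=O`. With labels the step reads `C[O:1][CH2:5]C.N[NH:9][N:7]=O>>C[CH2:5][NH:9]N.C[O:1][N:7]=O`.

Reading the drawings is simple enough. In the reactants C5 is the methylene carbon of the ethyl group and is bonded to the ether oxygen O1, while N9 carries an amino group and is bonded to the nitroso nitrogen N7. In the products C5 sits on N9 and O1 sits on N7. So C5-N9 forms, O1-N7 forms, C5-O1 breaks and N9-N7 breaks. The four reacting atoms make a ring of four at the transition state.

The forecaster reasoned that a four-centre swap of single bonds should cost a great deal of energy. It thought the overlap at the carbon would be poor in so small a ring. It argued that the carbon-oxygen bond of a plain ether is strong and that nothing would help the oxygen to leave. The forecaster judged the nitrogen-nitrogen bond to be the weakest bond present, and it thought this would help somewhat. It also expected some push toward C5 from the amino group on N9. The forecaster concluded that the barrier should lie where thermal exchanges of single bonds between closed-shell molecules tend to lie.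

On the balance of the two sides, the forecaster reasoned that a strong and a weak bond would be traded for another strong and another weak one. It expected the two sides to be near each other in energy, and it inferred that the transition state would be central. For the lengths, the forecaster expected C5-N9 to be stretched well beyond its value in the product. It guessed that N9-N7 would be somewhat shorter than that, since it thought this bond begins from a shorter length.

Now to what the calculation gives, geometry before energy. The saddle point has 2.16 Å for C5-N9 and 2.04 Å for O1-N7 and 2.12 Å for C5-O1 and 1.69 Å for N9-N7 at the transition state. A word on terms: by bond order is meant the Wiberg bond order in the IAO basis, by charge the IAO charge, at B3LYP-D3(BJ)/def2-SVP on the data set's geometries. At the carbon, C5-O1 is further along than C5-N9 at the transition state. For the two breaking bonds, the bond order of C5-O1 at the transition state, 0.39, is smaller than that of N9-N7, 0.72. For the ring as a whole, on average the four forming and breaking bonds stand at 44% of their change in bond order at the transition state.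

For the energies a convention is needed: the level is B3LYP-D3/TZVP in the gas phase and the energies are given in electronic energy, unless something else is named; a barrier is counted from the separate reactants, each as the data set optimised it on its own. Bond orders and charges are ours, at B3LYP-D3(BJ)/def2-SVP on the geometries of the RGD1 data set; the energies are that set's own, at B3LYP-D3/TZVP; the set assigned the saddle point to this reaction with a trained classifier, and it reports no path followed from it at a DFT level. The calculation gives a barrier in electronic energy at B3LYP-D3/TZVP in the gas phase (above the separate reactants, each as the data set optimised it on its own) that comes to 82.6 kcal/mol. Between the two sides it gives a reaction energy of 11.9 kcal/mol in electronic energy at B3LYP-D3/TZVP in the gas phase (between the molecules of the two sides, each as the data set optimised it on its own). At this level the calculation thus puts the two sides further apart than was forecast, with the products higher. For the back reaction it gives a 70.7 kcal/mol reverse barrier in electronic energy at B3LYP-D3/TZVP in the gas phase (above the separate products, each as the data set optimised it on its own).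

That leaves the verdicts, item by item. On the barrier: the blind forecast of 52.0 kcal/mol for the barrier in electronic energy at B3LYP-D3/TZVP in the gas phase (above the separate reactants, each as the data set optimised it on its own) was 30.6 kcal/mol too low. On the position of the transition state: the blind forecast that the transition state would be central holds: this is a central transition state. On the forming carbon-nitrogen bond: the blind forecast of 2.05 Å for C5-N9 at the transition state was 0.11 Å too short, which counts as a hit. On the breaking nitrogen-nitrogen bond: the forecast of 1.95 Å for N9-N7 was 0.26 Å too long. A second calculation, at the more reliable ωB97M-V/def2-TZVP//B3LYP-D3(BJ)/def2-SVP and with each molecule at its lowest located minimum, gives this step a forward barrier of 94.3 kcal/mol.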